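Note to self, start from the drawing: `CO[c:8]1c(=O)o[cH:5][cH:2][cH:6]1.C[C:1]#[CH:9]>>CO[C@@:8]12C(=O)O[C@@H:5]([CH:2]=[CH:6]1)[C:1](C)=[CH:9]2`. On the ring, C8 carries the methoxy group and sits right next to the ring carbonyl carbon. C5 carries a hydrogen and sits next to the ring oxygen. C6 and C2 each carry a hydrogen and link C8 to C5 along the carbon side of the ring. On the alkyne, C1 carries the methyl group and C9 a hydrogen.

As drawn, from left to right, this step is a Diels-Alder reaction of a 2-pyrone with an alkyne.

Two bonds form: C8-C9 and C5-C1. So the methoxy carbon ends up joined to the alkyne's hydrogen-bearing end, and the carbon beside the ring oxygen to its methyl-bearing end. C9-C1 is triple on the left of the arrow and double on the right. C6-C2 rises to a double bond, while C8-C6 and C2-C5 each drop to a single bond. In the product, C8 and C5 are the bridgeheads, and the carbonyl carbon and ring oxygen stay as a bridge between them.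

The saddle point and the minima on both sides were optimised at B3LYP-D3(BJ)/def2-SVP in the gas phase, and every other level here is a single point on those structures. Open questions: how high is the barrier to closing C8-C9 and C5-C1? What number does each other level put on it, with the structures left as they are? How far does each number sit from the one at the geometry's own level?

The level here is B3LYP-D3(BJ)/def2-SVP in the gas phase and the kind of energy electronic energy, save where another is named; a barrier is measured from the separated molecules. The starting number for this step is a barrier of 19.2 kcal/mol above the separated molecules, in electronic energy at B3LYP-D3(BJ)/def2-SVP in the gas phase. On the same structures, the single points begin with a barrier of 27.1 kcal/mol above the separated molecules, in electronic energy at B3LYP/6-31G(d)//B3LYP-D3(BJ)/def2-SVP in the gas phase. The next single point brings a barrier of 20.8 kcal/mol above the separated molecules, in electronic energy at M06-2X/6-31G(d)//B3LYP-D3(BJ)/def2-SVP in the gas phase. The remaining one brings a barrier of 22.6 kcal/mol above the separated molecules, in electronic energy at M06-2X/6-311+G(d,p)//B3LYP-D3(BJ)/def2-SVP in the gas phase.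

Now the two ends of the step: ring and alkyne apart on one side, the bicyclic product on the other. What does each level make of that difference? The geometry's own level comes out at a -32.8 kcal/mol reaction energy between the separate, relaxed molecules of the two sides, in electronic energy at B3LYP-D3(BJ)/def2-SVP in the gas phase. The single points, in the same sequence, open with a -26.2 kcal/mol reaction energy between the separate, relaxed molecules of the two sides, in electronic energy at B3LYP/6-31G(d)//B3LYP-D3(BJ)/def2-SVP in the gas phase. Next stands a -37.4 kcal/mol reaction energy between the separate, relaxed molecules of the two sides, in electronic energy at M06-2X/6-31G(d)//B3LYP-D3(BJ)/def2-SVP in the gas phase. The remaining entry is a -33.5 kcal/mol reaction energy between the separate, relaxed molecules of the two sides, in electronic energy at M06-2X/6-311+G(d,p)//B3LYP-D3(BJ)/def2-SVP in the gas phase.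

Back to the barrier, for the shifts, level by level. Set against B3LYP-D3(BJ)/def2-SVP, B3LYP/6-31G(d)//B3LYP-D3(BJ)/def2-SVP raises the barrier, counted from the separated molecules, by 7.9 kcal/mol, both in electronic energy in the gas phase. Next in the sequence, set against B3LYP-D3(BJ)/def2-SVP, M06-2X/6-31G(d)//B3LYP-D3(BJ)/def2-SVP raises the barrier, counted from the separated molecules, by 1.6 kcal/mol, both in electronic energy in the gas phase. Finally, set against B3LYP-D3(BJ)/def2-SVP, M06-2X/6-311+G(d,p)//B3LYP-D3(BJ)/def2-SVP raises the barrier, counted from the separated molecules, by 3.4 kcal/mol, both in electronic energy in the gas phase.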